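A: The forecaster saw the structures, the two bonds that change and the question asked. It saw no number of the calculation.

B: Show me the step.

A: `n12c([c:1](cn2)[Cl:4])nc(c(c1)[C@H](C)Nc1nc(nc(c1C#N)N)N)-c1cccc(F)c1.[n-:5]1cccc1>>Nc1nc(c(C#N)c(N)n1)N[C@@H](C)c1cn2nc[c:1](-[n:5]3cccc3)c2nc1-c1cccc(c1)F.[Cl-:4]` Here the anionic nitrogen N5 of the pyrrolide meets C1, the ring carbon that bears Cl4. C1-N5 forms and C1-Cl4 breaks.

B: What kind of step is that?

A: As drawn, the step is an attack by an anion at a halogen-bearing aromatic carbon.

B: Which ring holds C1?

A: C1 belongs to the five-membered ring of the fused bicycle. The six-membered ring joined to it carries the fluorophenyl group.

B: How did the forecaster read that site?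

A: The forecaster judged C1 a poor site for this attack. It reasoned that the ring system would accept charge poorly. It expected only partial help from the six-membered ring.

B: What did that mean for the two bonds?

A: The forecaster concluded that C1-Cl4 would have to stretch before the new bond grew strong. C1-N5 should stay longer at the transition state than in the finished bond.

B: And the height?

A: The forecaster reasoned that the large polar substrate would bind the anion strongly through ion-dipole attraction. That attraction should offset much of the intrinsic barrier. It reasoned that joining two species would add free energy through lost translational and rotational freedom.

B: Then to the numbers. What stands behind them?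

A: Numbers mean gas-phase free energy (Grimme's treatment of low modes, at 298 K and 1 atm), measured from the separate molecules, save where noted. The source of both energies and geometries is a neural network potential named OrbMol v2.

B: What do the two sides of the step come to?

A: This step carries a -29.8 kcal/mol reaction energy between the isolated, relaxed molecules of both sides.

B: And the saddle point?

A: The calculation arrives at a barrier that comes to 24.7 kcal/mol. The blind forecast of 25.0 kcal/mol for the barrier came out 0.3 kcal/mol too high. A single starting conformer lies behind the barrier.

B: How far have the two bonds changed there?

A: GFN2-xTB provided the Wiberg bond orders and the charges. The computed structure shows a C1-N5 bond order of 0.48 at the transition state and a C1-Cl4 bond order of 0.89.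

B: Where has the charge gone?

A: The substrate has taken up charge at the saddle point, and the pyrrolide has given up charge at the saddle point.

B: Now the lengths, with the new bond in view.

A: The forming bond shows a C1-N5 separation of 1.41 Å at the path's product end and C1-N5 measuring 1.85 Å at the saddle. The guess of 1.82 Å for C1-N5 ended up 0.03 Å too short.

B: And the bond to chlorine?

A: The computed geometry has C1-Cl4 at 1.71 Å in the path's first minimum and C1-Cl4 measuring 1.80 Å at the transition state. The forecast of 2.15 Å for C1-Cl4 came out 0.35 Å too long. The potential was built to copy ωB97M-V/def2-TZVPD. To agree with DFT on like steps, the energy of the saddle point was lowered by three tenths of a kcal/mol.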